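`C[C@@H:9]1[CH:2]=[C:3](C(F)(F)F)[CH2:7][C:6](=O)[O:5]1`

A methyl group sits on C9 and a trifluoromethyl group on C3 in the step as drawn: `C[C@@H:9]1[CH:2]=[C:3](C(F)(F)F)[CH2:7][C:6](=O)[O:5]1>>C/[CH:9]=[CH:2]/[C:3](C(F)(F)F)=[CH2:7].O=[C:6]=[O:5]`. As drawn, from left to right, this step is a retro-hetero-Diels-Alder loss of carbon dioxide from a 3,6-dihydro-2-pyranone to a diene.

The reactant, `C[C@@H:9]1[CH:2]=[C:3](C(F)(F)F)[CH2:7][C:6](=O)[O:5]1`, is a six-membered cyclic ester with O5 as its ring oxygen and C6 as its carbonyl carbon. C9 is the one stereocentre in the drawing, and C7 is a methylene carbon. The ring holds one carbon-carbon double bond, C3-C2, which puts the trifluoromethyl group on an alkene carbon.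

Two molecules stand on the product side. One is the open-chain diene `[CH2:7]=[C:3](/[CH:2]=[CH:9]/C)C(F)(F)F`. Its two ends are C7, now a methylene end, and C9, which bears the methyl group. The other is carbon dioxide, `O=[C:6]=[O:5]`, built from C6, O5 and the carbonyl oxygen of the reactant.

C7-C6 breaks. C9-O5 breaks, and the ring is open. C7-C3 rises to a double bond. C2-C9 rises to a double bond, drawn trans in the diene. C3-C2 drops to a single bond. O5-C6 rises to a double bond, the second carbon-oxygen double bond of carbon dioxide. The stereocentre at C9 is gone on the product side, where C9 is an alkene carbon.

Everything here is at B3LYP-D3(BJ)/def2-SVP in the gas phase, the geometries and harmonic frequencies too; for both reaction energies the reactant side's energy is taken off the product side's: a difference between the separate, relaxed molecules of the two sides; in this class one molecule becomes two; 298.15 K, every species an ideal gas at 1 atm. This step has an electronic reaction energy of 3.6 kcal/mol; in free energy it stands at -10.7 kcal/mol: a correction of -14.3 kcal/mol. -11.8 kcal/mol is the entropy term by itself: splitting one molecule into two trades vibration for translation and rotation; the remaining -2.5 kcal/mol of the correction comes from zero-point energy and thermal enthalpy. Across all classes, over 8,144 computed steps in which one molecule becomes two (none larger than 24 non-hydrogen atoms), around a median of -15.1 kcal/mol, four in five of the corrections lie from -17.1 kcal/mol to -13.3 kcal/mol; so a step of no known class is estimated by its electronic reaction energy less 15.1 kcal/mol, with 2.0 kcal/mol as the margin. The margin is too narrow for some kinds of splitting, though, which take off about 18 kcal/mol. The 492 steps counted for this class have their median correction at -14.5 kcal/mol, and four in five of the corrections lie between -15.2 kcal/mol and -13.7 kcal/mol; this step's own correction lies inside that range. On a further step of the class the estimate of the reaction energy in free energy is its electronic reaction energy less 14.5 kcal/mol, give or take 0.8 kcal/mol (how far that range reaches from its median); a margin here is on the correction alone, not on the reaction energy's own accuracy. For this step the count of molecules alone leads to -11.5 kcal/mol, the calculation to -10.7 kcal/mol: a gap of 0.8 kcal/mol, inside the count's margin of 2.0 kcal/mol. The class's rule yields 3.6 kcal/mol less 14.5 kcal/mol, that is -10.9 kcal/mol, and leaves 0.2 kcal/mol to the computed -10.7 kcal/mol: inside the class's margin of 0.8 kcal/mol; of the two the class's rule lands nearer.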